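What did the forecaster have to go on, and what was missing? It had the two drawn molecules, the list of bonds that change and the shape of the saddle point. It had no energy, no length and no bond order. The whole reaction is `COC(=O)[C:9]1=[CH:5][CH:6]=[CH:3]C1.FC(F)(F)[CH:4]=[O:1]>>COC(=O)[C@@:9]12C[C@@H:3]([CH:6]=[CH:5]1)[O:1][C@@H:4]2C(F)(F)F`. To fix the names: partner A is `COC(=O)[C:9]1=[CH:5][CH:6]=[CH:3]C1`, which bears C3, C5, C6 and C9, and partner B is `[O:1]=[CH:4]C(F)(F)F`, which bears O1 and C4.

The drawings alone already say a good deal. Partner A is a five-membered carbon ring with a methyl ester group on C9. Partner B is an aldehyde that carries a trifluoromethyl group on C4. C9-C4 forms and C3-O1 forms, so a bridged bicyclic ether results. In the drawn product C5-C6 rises to a double bond. C9-C5 drops to a single bond, C6-C3 drops to a single bond, and C4-O1 drops to a single bond. At the saddle point the reacting atoms make a ring of six, in the exo arrangement, with the ester carbonyl group s-cis to the reacting double bond beside it.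

How did the forecast get from there to its figures? The forecaster reasoned that the trifluoromethyl group makes C4 strongly electrophilic. It expected the carbon-carbon bond to be the tighter of the two contacts at the saddle point for that reason. The carbon-oxygen bond at the remote end of the diene was expected to be considerably longer. On the barrier, the forecaster argued that the ester pulls density away from C9 and that this should push the barrier up somewhat. It also thought that a ring-locked diene and a reactive aldehyde should keep the climb moderate. With one bond pictured as partly made and the other still long, the forecaster concluded that the saddle point would sit in the middle of the path.

What has to be known first? The geometry at the saddle point, bond by bond. The optimised structure has C9-C4 measuring 2.03 Å at the transition state. On this distance, the forecast of 2.05 Å for C9-C4 is 0.02 Å longer than the calculated value and counts as a hit. Then the contact to oxygen: the same structure shows C3-O1 measuring 2.03 Å. The forecast of 2.35 Å for C3-O1 is 0.32 Å longer than the calculated value.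

A length says nothing yet about how much bonding there is, and for that a definition is needed: the bond orders are of Wiberg's kind, in the IAO basis and the charges are IAO charges, at B3LYP-D3(BJ)/def2-SVP. By that count, the bond order of C3-O1 at the transition state, 0.35, is smaller than that of C9-C4, 0.48. Set against the whole change of each bond, C9-C4 stands at 51% of its change in bond order at the transition state, and C3-O1 stands at 39% of its change in bond order. How much electron density has passed between the two molecules at this point? In the calculation, partner A has given up 0.28 e of charge at the transition state. Which orbitals lie close enough for that flow? Here the gap from the HOMO of partner B to the LUMO of partner A at B3LYP-D3(BJ)/def2-SVP, 6.6 eV, is larger than the gap from the HOMO of partner A to the LUMO of partner B at B3LYP-D3(BJ)/def2-SVP, 4.2 eV.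

Where on the path does the saddle point stand? For the pair of new bonds, the two forming bonds have made 45% of their change in bond order on average at the transition state. As to its place on the path, the blind forecast that the transition state would be central holds: the saddle point is central.

How many stages are there? The path has a single stage.

What remains is the height of the climb, and an energy needs its convention before it means anything: the level is ωB97M-V/def2-TZVP//B3LYP-D3(BJ)/def2-SVP in the gas phase and the energies are given in electronic energy, unless something else is named; a barrier is counted from the separated molecules. For the whole reaction the calculation gives a reaction energy of -16.3 kcal/mol in electronic energy between the separate, relaxed molecules of the two sides at ωB97M-V/def2-TZVP//B3LYP-D3(BJ)/def2-SVP in the gas phase. For the climb itself it finds a barrier in electronic energy above the separated molecules at ωB97M-V/def2-TZVP//B3LYP-D3(BJ)/def2-SVP in the gas phase that comes to 14.4 kcal/mol. Concerning that height, the blind forecast of 20.0 kcal/mol for the barrier in electronic energy above the separated molecules at ωB97M-V/def2-TZVP//B3LYP-D3(BJ)/def2-SVP in the gas phase lies 5.6 kcal/mol over the calculated value.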